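Study notes, one step, starting at the reacting atoms as drawn in `O=C(C(F)(F)F)[C@@H:8]([F:3])[CH2:7][SiH3:5]>>O=C(C(F)(F)F)[CH:8]=[CH2:7].[F:3][SiH3:5]`: C8 is a stereocentre bearing F3, and it sits directly on the carbonyl carbon of a ketone whose other side is a trifluoromethyl group, while C7 is a methylene carbon bearing the silyl group with Si5 at its centre. The left side is one molecule, `O=C([C@@H](F)C[SiH3])C(F)(F)F`, and the right side is two, `C=CC(=O)C(F)(F)F` and `F[SiH3]`. The step drawn here, read from left to right, is a four-centre beta-elimination of a 2-substituted ethylsilane.

Taking the right side molecule by molecule: `[CH2:7]=[CH:8]C(=O)C(F)(F)F` is an enone, a trifluoromethyl ketone with a vinyl group on the carbonyl carbon, and `[F:3][SiH3:5]` is fluorosilane, which holds the fluorine and the silicon of the left side in one small molecule. Si5-F3 is the one new bond, joining two atoms that are drawn on adjacent carbons in the reactant. C8-F3 and Si5-C7 are the two bonds that break, leaving C7 and C8 with neither heteroatom. C7-C8 rises to a double bond, with C7 as the methylene end of the vinyl group and C8 attached to the carbonyl carbon. C8 is a stereocentre on the left and a flat alkene carbon on the right, as drawn.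

Everything here is at B3LYP-D3(BJ)/def2-SVP in the gas phase, the geometries and harmonic frequencies too; in this class one molecule becomes two; both reaction energies are differences between the separate, relaxed molecules of the two sides, product side less reactant side; free energies are for ideal gases at 298.15 K, each species at 1 atm. This step has an electronic reaction energy of -11.8 kcal/mol; in free energy it stands at -25.2 kcal/mol: a correction of -13.4 kcal/mol. -11.9 kcal/mol is the entropy term by itself: splitting one molecule into two trades vibration for translation and rotation; the rest of the correction, -1.5 kcal/mol, is zero-point energy and thermal enthalpy. Whatever the class, over 8,144 computed steps in which one molecule becomes two, the largest with 24 non-hydrogen atoms, the correction has a median of -15.1 kcal/mol, and four in five lie between -17.1 kcal/mol and -13.3 kcal/mol; so a step of no known class is estimated by its electronic reaction energy less 15.1 kcal/mol, with 2.0 kcal/mol as the margin. That margin comes from the steps counted, most of which lose a small molecule, and does not hold for every class: many steps that split a molecule take off about 18 kcal/mol. Counting this class alone, 158 steps give a median correction of -13.3 kcal/mol, four in five between -14.4 kcal/mol and -12.7 kcal/mol; this step's own correction lies inside that range. The reaction energy in free energy of a further step of this class is estimated by its electronic reaction energy less 13.3 kcal/mol, the margin being 1.1 kcal/mol, that range's farthest reach from its median; neither margin says how accurate a reaction energy is at this level: each measures the spread of the correction. For this step the coarser estimate is -26.9 kcal/mol, the computed value -25.2 kcal/mol: 1.7 kcal/mol away, inside the coarser rule's margin of 2.0 kcal/mol. By the class's median, -11.8 kcal/mol less 13.3 kcal/mol, the estimate for this step is -25.1 kcal/mol: a gap of 0.1 kcal/mol to the computed -25.2 kcal/mol, inside the class's margin of 1.1 kcal/mol; the nearer estimate is the class's.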